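Let us start at the board with what sits on the reacting atoms. We write the two partners with their labels, `C[CH:6]=[N+:4]=[N-:5]` and `C[C:2]#[C:7]c1ncco1`. The carbon C6 bears a methyl group and a hydrogen and is joined to N4, and N4 is joined to the terminal nitrogen N5. On the other molecule the triple bond runs between C2 and C7. C2 bears a methyl group in every member of this series, and C7 bears the group that varies, here the oxazol-2-yl group.

Now we join the two: `C[CH:6]=[N+:4]=[N-:5].C[C:2]#[C:7]c1ncco1>>C[C@@H:6]1[N:4]=[N:5][C:2](C)=[C:7]1c1ncco1`. Two bonds form, C6-C7 and N5-C2, and at the transition state the reacting atoms C6, N4, N5, C2 and C7 make a ring of five atoms. As drawn, C6-N4 drops to a single bond, and the triple bond between C2 and C7 is a double bond in the product, `CC1=C(c2ncco2)[C@H](C)N=N1`. All four members share these changes.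

What differs, then, and where does it sit relative to C7? Three members put a ring directly on C7 through a ring carbon. In the oxazol-2-yl member that attachment carbon is bonded to both the ring nitrogen and the ring oxygen of a five-membered ring. In the 2-pyridyl member, `C[C:2]#[C:7]c1ccccn1`, the attachment carbon of a six-membered ring is bonded to the ring nitrogen. In the 3-pyridyl member, `C[C:2]#[C:7]c1cccnc1`, one ring carbon stands between the attachment carbon and the ring nitrogen. The fourth member stands apart as drawn: in the (methoxycarbonyl)methyl member, `C[C:2]#[C:7]CC(=O)OC`, a methylene carbon stands between C7 and the ester group.

Before any number comes up, we follow a forecaster who worked from these structures alone. The forecaster reasoned that the barrier would depend mainly on how well the triple bond could accept electron density from the diazo partner. It thought that a saturated carbon would keep the ester from conjugating with the triple bond. It concluded that the (methoxycarbonyl)methyl member would behave as a plain alkyl case and would have the highest barrier. The forecaster argued that all three rings would conjugate with the triple bond and would delocalise the charge on C7. It judged that the oxazol-2-yl group would be the most electron-poor of the set because of the nitrogen and oxygen at its attachment carbon, and that it would give the lowest barrier. The 2-pyridyl group should come next, with its nitrogen beside the attachment point. The 3-pyridyl group should pull less through its remoter nitrogen, and it should stand third in the order of barriers.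

Now the calculation may speak, and we fix the ground rules. Unless the sentence names something else, read every energy as electronic energy at ωB97M-V/def2-TZVP on geometries from B3LYP-D3(BJ)/def2-SVP in the gas phase and every barrier as measured from the complex of the two partners. The blind forecast that the barriers would rise in the order the oxazol-2-yl member, the 2-pyridyl member, the 3-pyridyl member and the (methoxycarbonyl)methyl member holds as far as the calculation tells them apart: in rising order of the barrier in electronic energy above the complex of the two partners at ωB97M-V/def2-TZVP//B3LYP-D3(BJ)/def2-SVP in the gas phase: the oxazol-2-yl member, 14.8 kcal/mol; the 2-pyridyl member, 17.5 kcal/mol; the 3-pyridyl member, 20.2 kcal/mol, and the (methoxycarbonyl)methyl member, 20.5 kcal/mol, about the same. Across the four members we get a range of 5.7 kcal/mol between the lowest and the highest value of the barrier in electronic energy above the complex of the two partners at ωB97M-V/def2-TZVP//B3LYP-D3(BJ)/def2-SVP in the gas phase in the series.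

What else changes from member to member along with these barriers? We take one quantity at a time, and we begin with the energy between the two ends of the path. In rising order of the reaction energy in electronic energy between the minima at the two ends of the path at ωB97M-V/def2-TZVP//B3LYP-D3(BJ)/def2-SVP in the gas phase: the oxazol-2-yl member, -58.7 kcal/mol; the 2-pyridyl member, -56.0 kcal/mol, and the (methoxycarbonyl)methyl member, -55.4 kcal/mol, about the same; the 3-pyridyl member, -53.2 kcal/mol. Does the reaction energy go along with the barrier here?

Among the four members, in every pair that differs in both, the lower barrier in electronic energy above the complex of the two partners at ωB97M-V/def2-TZVP//B3LYP-D3(BJ)/def2-SVP in the gas phase goes with the lower reaction energy between the minima at the two ends of the path; in one further pair the barrier differs though the reaction energy does not.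

We turn now to the saddle point itself, one quantity at a time. One word on terms before we look there: by bond order is meant the Wiberg bond order in the IAO basis, by charge the IAO charge, at B3LYP-D3(BJ)/def2-SVP. The transition state is early in all four members.

Next we ask how long the new bonds are at that point. In rising order of the length of N5-C2 at the transition state: the 3-pyridyl member, 2.26 Å; the (methoxycarbonyl)methyl member, 2.35 Å, and the oxazol-2-yl member, 2.35 Å, and the 2-pyridyl member, 2.37 Å, about the same. The other new bond we read member by member. We find C6-C7 measuring 2.28 Å at the transition state of the oxazol-2-yl member and C6-C7 measuring 2.27 Å at the transition state of the 2-pyridyl member. The optimised structures of the remaining two have C6-C7 measuring 2.28 Å at the transition state of the 3-pyridyl member and C6-C7 measuring 2.27 Å at the transition state of the (methoxycarbonyl)methyl member.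

Our final quantity is one charge, at the carbon of the triple bond that bears the methyl group. The saddle points show a charge of -0.02 e on C2 at the transition state of the oxazol-2-yl member and a charge of -0.04 e on C2 at the transition state of the 2-pyridyl member. For the remaining pair the calculation has a charge of -0.04 e on C2 at the transition state of the 3-pyridyl member and a charge of -0.06 e on C2 at the transition state of the (methoxycarbonyl)methyl member.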